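Student: How high is the barrier when these two molecules close a ring, and what does the transition state look like?

Tutor: Let us begin as a forecaster did who saw only the drawn structures. The forecaster thought at once of a dipole adding across a double bond, with both new bonds made in a single event. It reasoned that this dipole should be very reactive toward alkenes, so the barrier should start out low. The forecaster argued that the orientation asked about would pair like ends with like ends, so the polar help available in the other orientation should be missing. From that it expected a barrier somewhat above that of the same dipole with a plain alkene. For the geometry, the forecaster reasoned that the carbon-carbon contact should be the tighter of the two, and that the carbon-nitrogen contact should stay a little more open. Both distances were expected to be long beside ordinary single bonds. The forecaster judged that the reaction should release a great deal of energy, so the transition state should lie early on the path.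

Now to the structures themselves and then to the calculation. To fix the names, partner A is `[CH:4]#[N+:8][NH-:6]`, which bears C4, N6 and N8, and partner B is `[CH2:5]=[CH:1]NC(C)=O`, which bears C1 and C5. The whole change is `[CH:4]#[N+:8][NH-:6].CC(=O)N[CH:1]=[CH2:5]>>CC(=O)N[C@H:1]1[CH:4]=[N:8][NH:6][CH2:5]1`. As drawn, C4-C1 forms and N6-C5 forms, and the product `CC(=O)N[C@H:1]1[CH:4]=[N:8][NH:6][CH2:5]1` holds a ring of five atoms, with the acetamido group standing on C1. In the calculation the path runs in one stage, and the reacting atoms form a ring of five atoms at the saddle point.

Look at the carbon-carbon contact. The optimised saddle point has a C4-C1 distance of 2.23 Å at the transition state, to be set beside a C4-C1 distance of 1.52 Å at the product end of the path. On this length, the blind forecast of 2.25 Å for C4-C1 at the transition state came out 0.02 Å too long, which counts as a hit. The other contact joins the nitrogen end of partner A to the methylene end of partner B. There the geometry shows an N6-C5 distance of 2.38 Å, while the finished ring has an N6-C5 distance of 1.47 Å at the product end of the path. The blind forecast of 2.40 Å for N6-C5 at the transition state came out 0.02 Å too long, which counts as a hit.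

How far have the bonds come by that point? A word on terms is needed: by bond order is meant the Wiberg bond order in the IAO basis, by charge the IAO charge, at B3LYP-D3(BJ)/def2-SVP. By that measure C4-C1 has covered 30% of the way to its product bond order at the transition state, and N6-C5 has covered 26% of the way to its product bond order. Within the ring of reacting atoms the calculation also finds a bond order of 1.60 for C1-C5 and a bond order of 2.12 for C4-N8. As for where the saddle point lies on the path, the blind forecast that the transition state would be early holds: the transition state is early.

That leaves the energies, and a convention comes before them: barriers are counted from the separated molecules; unless something else is named they are given in electronic energy with zero-point energy, in the gas phase, at PBE0-D3(BJ)/def2-TZVP//B3LYP-D3(BJ)/def2-SVP. The overall change comes out as a -57.5 kcal/mol reaction energy in electronic energy with zero-point energy between the separate, relaxed molecules of the two sides at PBE0-D3(BJ)/def2-TZVP//B3LYP-D3(BJ)/def2-SVP in the gas phase. It helps to see what the climb is made of, in terms of bending each partner into its shape at the saddle point and letting the two interact: the 13.9 kcal/mol of electronic energy to distort partner A, the 5.6 kcal/mol of electronic energy to distort partner B and the electronic interaction energy of -12.4 kcal/mol between them add up to the barrier of 7.1 kcal/mol in electronic energy above the separated molecules at B3LYP-D3(BJ)/def2-SVP in the gas phase. The height you asked about, computed with the zero-point term included, is an 8.7 kcal/mol barrier in electronic energy with zero-point energy above the separated molecules at PBE0-D3(BJ)/def2-TZVP//B3LYP-D3(BJ)/def2-SVP in the gas phase. Against that figure, the blind forecast of 13.0 kcal/mol for the barrier in electronic energy with zero-point energy above the separated molecules at PBE0-D3(BJ)/def2-TZVP//B3LYP-D3(BJ)/def2-SVP in the gas phase came out 4.3 kcal/mol too high.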